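The bond that has to break in `O=[C:5]1[CH2:8][CH:9]=[C:1]1C(F)(F)F>>O=[C:5]=[C:1](C(F)(F)F)[CH:9]=[CH2:8]` is C5-C8, and nothing new forms between atoms that were apart. C5-C1 rises to a double bond, C9-C8 rises to a double bond, and C1-C9 drops to a single bond. On the drawing, that takes the four-membered ring, with its carbonyl at C5 and the trifluoromethyl group on C1, and opens it into a chain. The step drawn here, read from left to right, is an electrocyclic ring opening of a cyclobutenone to a vinylketene.

Anyone planning to make this compound wants two figures. How high is the climb out of the ring, and does the open chain end up below the ring? And how far do both figures differ from level to level?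

The saddle point and the minima on both sides were optimised at B3LYP-D3(BJ)/def2-SVP, and each other level here is a single point on those geometries. Barriers are counted from the reactant at its lowest located minimum; unless something else is named they are given in electronic energy, in the gas phase, at B3LYP-D3(BJ)/def2-SVP. The calculation gives a barrier in electronic energy above the reactant at its lowest located minimum at B3LYP-D3(BJ)/def2-SVP in the gas phase that comes to 25.0 kcal/mol. For ring and chain it has a reaction energy in electronic energy between the separate, relaxed molecules of the two sides at B3LYP-D3(BJ)/def2-SVP in the gas phase that comes to -5.3 kcal/mol.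

Now change the basis set alone, and what comes out for the climb is a barrier in electronic energy above the reactant at its lowest located minimum at B3LYP-D3(BJ)/6-31G(d)//B3LYP-D3(BJ)/def2-SVP in the gas phase that comes to 25.7 kcal/mol. Set against B3LYP-D3(BJ)/def2-SVP, B3LYP-D3(BJ)/6-31G(d)//B3LYP-D3(BJ)/def2-SVP moves the barrier, counted from the reactant at its lowest located minimum, by 0.6 kcal/mol, which counts as about the same, both in electronic energy in the gas phase. Ring and chain now come out with a reaction energy in electronic energy between the separate, relaxed molecules of the two sides at B3LYP-D3(BJ)/6-31G(d)//B3LYP-D3(BJ)/def2-SVP in the gas phase that comes to -3.7 kcal/mol.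

Next in line, the result for the climb is a barrier in electronic energy above the reactant at its lowest located minimum at B3LYP/6-31G(d)//B3LYP-D3(BJ)/def2-SVP in the gas phase that comes to 26.1 kcal/mol. Set against B3LYP-D3(BJ)/def2-SVP, B3LYP/6-31G(d)//B3LYP-D3(BJ)/def2-SVP raises the barrier, counted from the reactant at its lowest located minimum, by 1.1 kcal/mol, both in electronic energy in the gas phase. Between ring and chain it has a reaction energy in electronic energy between the separate, relaxed molecules of the two sides at B3LYP/6-31G(d)//B3LYP-D3(BJ)/def2-SVP in the gas phase that comes to -3.1 kcal/mol.

Then comes a different functional on the original basis set, and the climb there is a barrier in electronic energy above the reactant at its lowest located minimum at PBE0-D3(BJ)/def2-SVP//B3LYP-D3(BJ)/def2-SVP in the gas phase that comes to 27.8 kcal/mol. Set against B3LYP-D3(BJ)/def2-SVP, PBE0-D3(BJ)/def2-SVP//B3LYP-D3(BJ)/def2-SVP raises the barrier, counted from the reactant at its lowest located minimum, by 2.7 kcal/mol, both in electronic energy in the gas phase. For ring and chain the calculation has a reaction energy in electronic energy between the separate, relaxed molecules of the two sides at PBE0-D3(BJ)/def2-SVP//B3LYP-D3(BJ)/def2-SVP in the gas phase that comes to -0.5 kcal/mol.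

The last level keeps that functional and changes the basis set, and its climb is a barrier in electronic energy above the reactant at its lowest located minimum at PBE0-D3(BJ)/def2-TZVP//B3LYP-D3(BJ)/def2-SVP in the gas phase that comes to 26.7 kcal/mol. Set against B3LYP-D3(BJ)/def2-SVP, PBE0-D3(BJ)/def2-TZVP//B3LYP-D3(BJ)/def2-SVP raises the barrier, counted from the reactant at its lowest located minimum, by 1.7 kcal/mol, both in electronic energy in the gas phase. Ring and chain finish with a reaction energy in electronic energy between the separate, relaxed molecules of the two sides at PBE0-D3(BJ)/def2-TZVP//B3LYP-D3(BJ)/def2-SVP in the gas phase that comes to -1.5 kcal/mol.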